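Bonds to make and break, read off `c1ccc(C/[CH:7]=[CH:9]/[CH2:1][SiH3:8])cc1>>c1ccc(C[C@@H:7]([SiH3:8])[CH:9]=[CH2:1])cc1`: Si8-C7 forms, Si8-C1 breaks. The step drawn here, read from left to right, is a 1,3-silyl shift of an allylsilane.

The other two changes sit in the carbon chain between those two bonds. C1-C9 rises to a double bond and C9-C7 drops to a single bond. That completes the list: two bonds to silicon, two carbon-carbon bond orders. The carbons C1, C9 and C7 stay joined in that order, as a chain of three, and Si8 moves from one end of this chain to the other.

Start with the reactant, an allylsilane. Si8 carries three hydrogens and sits on C1. C1 is a methylene carbon, joined to Si8 and to C9. C9 bears one hydrogen and no other substituent, and it is double-bonded to C7. C7 bears one hydrogen and a benzyl group, so the carbon next to C7 is a methylene that carries a phenyl ring. The double bond is drawn trans: the benzyl group on C7 and C1 on C9 stand on opposite sides.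

Now the product. C1 is a terminal methylene, double-bonded to C9, and it carries no silicon. C9 still bears one hydrogen. C7 has four different substituents: one hydrogen, the benzyl group, Si8 with its three hydrogens, and the vinyl group made up of C9 and C1. So C7 is a stereocentre in the product, and the drawing gives it one definite configuration. The reactant has no stereocentre. Read as drawn, Si8 goes from a carbon with one carbon substituent, C1, to a carbon with two, C7. Si8 stands next to a double bond on both sides of the arrow, so the product is an allylsilane too.

What stays put: the phenyl ring, the benzylic methylene and the three hydrogens on Si8. No hydrogen moves, and each chain carbon keeps its count: two on C1, one on C9, one on C7. One neutral molecule goes in, one neutral isomer comes out, and no other reagent takes part.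

A bond's progress is the share made of its change in Wiberg bond order from end to end of the path; the energies, electronic, in the gas phase, at B3LYP-D3(BJ)/def2-SVP, count from the minimum at the reactant end of the path. This step's barrier is 50.2 kcal/mol and its reaction energy +3.2 kcal/mol. The saddle point in numbers: Si8-C7 2.31 Å (bond order 0.27) and Si8-C1 2.31 Å (bond order 0.27). 51%: so far, on the mean, the two forming and breaking bonds have come at the saddle point; over 45 steps of the class, computed alike, the median is 52%, and the middle eight tenths run from 50% to 54%: this step lies at the lower edge of that span, within a point of its end. Of these steps the half with a reaction energy of +4.2 kcal/mol or under has its saddle points at a median of 51%, the other half at 53%: in this class the bonds have come less far at the saddle points of the less uphill steps; this step is of the less uphill half. Three classes computed alike, in the order of their median reaction energies, each with that median and with the median of how far the bonds have come at its saddle points: a 1,3-dipolar cycloaddition of an azimine to an alkyne, 298 steps: -50.3 kcal/mol, 30%; a [2+2] cycloaddition of two ketenes to a 4-alkylidene beta-lactone (the diketene type), 245 steps: -30.7 kcal/mol, 33%; this step's class, 45 steps: +4.2 kcal/mol, 52%. Of every 100 steps of this step's class 0 have the bond in Si8-C7's place further along at the saddle point, 100 the one in Si8-C1's place, and in 0 the two are level or no call can be made; in this step Si8-C1 is the further along. On a next step of this step's class allow for 2 points to either side of the class's median: eight of ten or more of its steps lie within that; less far the less uphill that next step is.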